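Here is the step as drawn, and start with what sits on the reacting atoms: `F[c:9]1nc[cH:4][n:7][n:3]1.COc1cccc(C[C:2]#[CH:6])c1>>COc1cccc(C[c:2]2[c:9](F)nc[cH:4][cH:6]2)c1.[N:7]#[N:3]`. The triazine partner is a six-membered ring with three nitrogens and three carbons. A fluorine sits on C9, and N3 stands next to it in the ring. C4 carries a hydrogen, and N7 is its ring neighbour. What about the alkyne? C6 is its terminal carbon and carries a hydrogen, while C2 carries the methylene group that links it to a benzene ring with a methoxy group.

Which bonds must change? Two bonds form, C9-C2 and C4-C6, and two break, C9-N3 and N7-C4. The pair N3 and N7 leaves as dinitrogen.

The step drawn here, read from left to right, is a Diels-Alder reaction of a triazine or pyridazine with an alkyne in which dinitrogen leaves in the same kinetic step. From the saddle point the path followed at this level leads down to the aromatic ring and dinitrogen and passes the bicyclic adduct's geometry without stopping at a minimum.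

So what is open? How high is the climb to the saddle point, what happens to that height when you change the kind of energy, and where do you put the zero?

One convention comes first: unless something else is named, an energy here is an electronic energy at ωB97M-V/def2-TZVP on geometries from B3LYP-D3(BJ)/def2-SVP in the gas phase and a barrier is counted from the separated molecules. On that footing the calculation gives this saddle point a barrier that comes to 22.6 kcal/mol in electronic energy above the separated molecules at ωB97M-V/def2-TZVP//B3LYP-D3(BJ)/def2-SVP in the gas phase.

Now walk through the kinds of energy. Zero-point energy is the vibrational energy that a molecule keeps even in its lowest vibrational state. With that term included, you have a barrier that comes to 23.6 kcal/mol in electronic energy with zero-point energy above the separated molecules at ωB97M-V/def2-TZVP//B3LYP-D3(BJ)/def2-SVP in the gas phase. Enthalpy is next, and here you find a barrier that comes to 23.0 kcal/mol in enthalpy above the separated molecules at ωB97M-V/def2-TZVP//B3LYP-D3(BJ)/def2-SVP in the gas phase. What about free energy? The calculation assigns the step a barrier that comes to 37.1 kcal/mol in free energy (harmonic, 1 atm) above the separated molecules at ωB97M-V/def2-TZVP//B3LYP-D3(BJ)/def2-SVP in the gas phase. Give the low modes their separate treatment and you read a barrier that comes to 38.0 kcal/mol in free energy (low modes after Grimme, 1 atm) above the separated molecules at ωB97M-V/def2-TZVP//B3LYP-D3(BJ)/def2-SVP in the gas phase. And the standard state? Switching it brings you to a barrier that comes to 35.2 kcal/mol in free energy (harmonic, 1 M) above the separated molecules at ωB97M-V/def2-TZVP//B3LYP-D3(BJ)/def2-SVP in the gas phase. The same switch with the treated low modes yields a barrier that comes to 36.2 kcal/mol in free energy (low modes after Grimme, 1 M) above the separated molecules at ωB97M-V/def2-TZVP//B3LYP-D3(BJ)/def2-SVP in the gas phase.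

Now the zero. Start the count at the pair of partners and you meet a barrier that comes to 30.8 kcal/mol in electronic energy above the complex of the two partners at ωB97M-V/def2-TZVP//B3LYP-D3(BJ)/def2-SVP in the gas phase. In free energy, the complex as zero gives a barrier that comes to 33.2 kcal/mol in free energy (harmonic, 1 M) above the complex of the two partners at ωB97M-V/def2-TZVP//B3LYP-D3(BJ)/def2-SVP in the gas phase. How far apart do the two zeros lie? Counted from the complex of the two partners the barrier in electronic energy at B3LYP-D3(BJ)/def2-SVP in the gas phase is 11.1 kcal/mol higher than counted from the separated molecules. One caution: in a basis of this size each partner borrows the other's basis functions once the two are close, which lowers the complex and the transition state by a few kcal/mol against the separated molecules (basis-set superposition).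

Where does the step lead? The path ends with a reaction energy that comes to -93.9 kcal/mol in electronic energy between the minima at the two ends of the path at B3LYP-D3(BJ)/def2-SVP in the gas phase. The step also has a reaction energy that comes to -96.8 kcal/mol in electronic energy between the minima at the two ends of the path at ωB97M-V/def2-TZVP//B3LYP-D3(BJ)/def2-SVP in the gas phase.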